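How far along its path does the saddle point of the step `CC(=O)c1ccc([C:6]2=[CH:2][C@H:4]3O[C@@H:9]2[CH:7]=[CH:3]3)cc1>>CC(=O)c1ccc(-[c:6]2[cH:2][cH:4]o[cH:9]2)cc1.[CH:3]#[CH:7]` lie, and where does that stand among the steps of its class?

C4-C3 and C9-C7 break, and what is made are bonds of raised order between atoms already joined: C4-C2 and C6-C9 rise to double bonds, C7-C3 rises to a triple bond, and C2-C6 drops to a single bond. As drawn, from left to right, this step is a retro-Diels-Alder loss of an alkyne from a 7-oxanorbornadiene to a furan.

The reactant `CC(=O)c1ccc([C:6]2=[CH:2][C@H:4]3O[C@@H:9]2[CH:7]=[CH:3]3)cc1` is a bicyclic ether. The carbons C4, C2, C6, C9, C7 and C3 make up a six-membered ring, and the oxygen atom spans that ring, bonded to both C4 and C9. These two carbons are the bridgeheads, and each carries one hydrogen. Three links run between them: the oxygen atom, the pair C2 and C6 joined by a double bond, and the pair C3 and C7 joined by a double bond. The oxygen atom with C4, C2, C6 and C9 forms a five-membered ring, and this ring stays in the product as the furan `CC(=O)c1ccc(-c2ccoc2)cc1`. The oxygen atom keeps both of its bonds to carbon. The pair C3 and C7 leaves as ethyne, `C#C`, each carbon with its one hydrogen.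

The step bears one substituent at its reacting atoms, and it stands on C6: a phenyl ring with an acetyl group in the para position to C6. C2, C3 and C7 each carry one hydrogen. C6 is bonded to C9, so the aryl group stands next to one bridgehead, while C2, with its hydrogen, stands next to the other. The two breaking bonds therefore have different neighbours as drawn: C4-C3 starts from the bridgehead beside C2, and C9-C7 starts from the bridgehead beside the aryl-bearing C6. In the furan, C6 carries the aryl group and is bonded to C9, which in turn is bonded to the oxygen atom. The acetyl group stands at the far end of the phenyl ring and passes through the step as drawn.

Counted from the minimum at the reactant end of the path, the energies are electronic, at B3LYP-D3(BJ)/def2-SVP in the gas phase; how far a bond has come is measured by the share made of its change in Wiberg bond order from end to end of the path. 36.8 kcal/mol up to the saddle point, +11.4 kcal/mol from end to end of the path. The saddle point in numbers: C4-C3 2.24 Å (bond order 0.36) and C9-C7 2.09 Å (bond order 0.42). On the mean the two breaking bonds have come 60% of their way at the saddle point; the 90 steps of its class computed alike show a median of 60%, eight of ten between 59% and 62%: this step lies at that median. Halved at the median of their reaction energies, +11.2 kcal/mol, these steps show a median of 60% at the saddle points of the less uphill half and of 61% in the other half: within a point of each other: in this class the two halves do not part; this step is of the more uphill half. Its class beside two others computed alike, in the order of their median reaction energies; each gives that median and the median of how far the bonds have come at the saddle points: 149 steps of the kind a 1,3-dipolar cycloaddition of a nitrile imine to an alkyne: -107.9 kcal/mol, 15%; 165 steps of the kind a hetero-Diels-Alder reaction of a heterodiene with an alkene: -29.0 kcal/mol, 35%; this step's own class, 90 steps: +11.2 kcal/mol, 60%. Eight of ten or more of the steps of this step's class keep within 2 points of its median; allow for as much on a next step of the class.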